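In `C/[N:5]=[C:1](\c1ccc(-c2ncco2)cc1)[N:6]=[N+:9]=[N-:3]>>C[n:5]1[c:1](-c2ccc(-c3ncco3)cc2)[n:6][n:9][n:3]1`, the one bond that has to be made is N5-N3; no bond has to break outright, and C1-N6, N5-C1, N6-N9 and N9-N3 change their order. On the left, N5 bears the methyl group and is doubly bonded to C1, which also carries the aryl ring and the azide chain of N6, N9 and N3. In that chain, N9 has a formal positive charge and N3 a formal negative charge; the product as drawn has neither. The product holds a five-membered ring of four nitrogens and one carbon. As drawn, from left to right, this step is an azide-tetrazole ring closure. How high is the barrier to this closure, and how does the quoted figure vary with the kind of energy, the level of theory and the surrounding medium?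

Energies are given in electronic energy at ωB97M-V/def2-TZVP//B3LYP-D3(BJ)/def2-SVP in the gas phase, unless something else is named, and a barrier is counted from the reactant at its lowest located minimum. The closure has a barrier in electronic energy above the reactant at its lowest located minimum at ωB97M-V/def2-TZVP//B3LYP-D3(BJ)/def2-SVP in the gas phase that comes to 13.9 kcal/mol. With zero-point vibration included, the step shows a barrier in electronic energy with zero-point energy above the reactant at its lowest located minimum at ωB97M-V/def2-TZVP//B3LYP-D3(BJ)/def2-SVP in the gas phase that comes to 13.5 kcal/mol. The enthalpy of activation is the enthalpy difference between the saddle point and the reactant, built from the electronic energy, the zero-point and thermal terms and the pressure-volume term. For this quantity the calculation yields a barrier in enthalpy above the reactant at its lowest located minimum at ωB97M-V/def2-TZVP//B3LYP-D3(BJ)/def2-SVP in the gas phase that comes to 12.9 kcal/mol. At the level of the geometries, going from electronic energy to enthalpy at B3LYP-D3(BJ)/def2-SVP in the gas phase moves the barrier, counted from the reactant at its lowest located minimum, by 0.9 kcal/mol, which counts as about the same. Turning to free energy, the harmonic treatment returns a barrier in free energy (harmonic, 1 atm) above the reactant at its lowest located minimum at ωB97M-V/def2-TZVP//B3LYP-D3(BJ)/def2-SVP in the gas phase that comes to 14.2 kcal/mol. The change of standard state brings a barrier in free energy (harmonic, 1 M) above the reactant at its lowest located minimum at ωB97M-V/def2-TZVP//B3LYP-D3(BJ)/def2-SVP in the gas phase that comes to 14.2 kcal/mol. With the low modes treated after Grimme, the step shows a barrier in free energy (low modes after Grimme, 1 atm) above the reactant at its lowest located minimum at ωB97M-V/def2-TZVP//B3LYP-D3(BJ)/def2-SVP in the gas phase that comes to 14.0 kcal/mol. The same treatment at the other standard state brings a barrier in free energy (low modes after Grimme, 1 M) above the reactant at its lowest located minimum at ωB97M-V/def2-TZVP//B3LYP-D3(BJ)/def2-SVP in the gas phase that comes to 14.0 kcal/mol.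

What happens when the geometries stay fixed and only the method for the energy changes? With the saddle point and the minima on both sides kept as optimised at B3LYP-D3(BJ)/def2-SVP, the barrier in electronic energy above the reactant at its lowest located minimum in the gas phase comes to 13.0 kcal/mol at B3LYP-D3(BJ)/def2-SVP, 11.6 kcal/mol at B3LYP-D3(BJ)/6-31G(d), 15.6 kcal/mol at M06-2X/6-311+G(d,p), 13.5 kcal/mol at PBE0-D3(BJ)/def2-SVP and 13.9 kcal/mol at ωB97M-V/def2-TZVP. Set against the level of the geometries, in electronic energy in the gas phase, the change from B3LYP-D3(BJ)/def2-SVP to B3LYP-D3(BJ)/6-31G(d)//B3LYP-D3(BJ)/def2-SVP lowers the barrier, counted from the reactant at its lowest located minimum, by 1.4 kcal/mol. For the next method, in electronic energy in the gas phase, the change from B3LYP-D3(BJ)/def2-SVP to M06-2X/6-311+G(d,p)//B3LYP-D3(BJ)/def2-SVP raises the barrier, counted from the reactant at its lowest located minimum, by 2.6 kcal/mol. For the remaining one of this comparison, in electronic energy in the gas phase, the change from B3LYP-D3(BJ)/def2-SVP to PBE0-D3(BJ)/def2-SVP//B3LYP-D3(BJ)/def2-SVP moves the barrier, counted from the reactant at its lowest located minimum, by 0.5 kcal/mol, which counts as about the same.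

Continuum models of the medium come last. Going from the gas phase to a conductor-like polarizable continuum model of acetonitrile at B3LYP-D3(BJ)/def2-SVP, in electronic energy, moves the barrier, counted from the reactant at its lowest located minimum, by 0.5 kcal/mol, which counts as about the same, and going from the gas phase to the SMD (solvation model based on density) continuum model of acetonitrile at B3LYP-D3(BJ)/def2-SVP, in electronic energy, lowers the barrier, counted from the reactant at its lowest located minimum, by 1.2 kcal/mol. In the same way, going from the gas phase to a conductor-like polarizable continuum model of toluene at B3LYP-D3(BJ)/def2-SVP, in electronic energy, moves the barrier, counted from the reactant at its lowest located minimum, by 0.3 kcal/mol, which counts as about the same, and going from the gas phase to the SMD (solvation model based on density) continuum model of toluene at B3LYP-D3(BJ)/def2-SVP, in electronic energy, moves the barrier, counted from the reactant at its lowest located minimum, by 0.9 kcal/mol, which counts as about the same.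

The closure ends at the ring product. The step shows a reaction energy of -18.2 kcal/mol in electronic energy between the minima at the two ends of the path at B3LYP-D3(BJ)/def2-SVP in the gas phase. The step also shows a reaction energy of -23.5 kcal/mol in electronic energy between the minima at the two ends of the path at ωB97M-V/def2-TZVP//B3LYP-D3(BJ)/def2-SVP in the gas phase.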